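`FC(F)c1ccc([C:5]#[N+:1][S-:8])cc1.Br[C:7]#[CH:3]`

Two groups frame this case. On C5, the carbon end of the nitrile sulfide, sits a phenyl ring that bears a difluoromethyl group in the para position; on the alkyne, C7 carries a bromine atom and its neighbour C3 a single hydrogen. The reaction as drawn is `FC(F)c1ccc([C:5]#[N+:1][S-:8])cc1.Br[C:7]#[CH:3]>>FC(F)c1ccc(-[c:5]2[n:1][s:8][c:7](Br)[cH:3]2)cc1`. In `FC(F)c1ccc([C:5]#[N+:1][S-:8])cc1` the chain of C5, N1 and S8 is written with a triple bond from C5 to N1, a formal positive charge on N1 and a formal negative charge on S8. In `[CH:3]#[C:7]Br` a triple bond links C3 and C7. The five atoms C5, N1, S8, C7 and C3 make up the ring of `FC(F)c1ccc(-[c:5]2[cH:3][c:7](Br)[s:8][n:1]2)cc1`, a five-membered isothiazole, and the formal charges of the reactant are gone from the product as drawn. Two bonds form in this step: C5-C3 forms at one end of the chain and S8-C7 forms at the other. No bond breaks as drawn. The drawing also fixes the orientation of the alkyne: the hydrogen-bearing carbon C3 is bonded to the aryl-bearing C5, and the bromine-bearing carbon C7 is bonded to sulfur. The bromine thus stands on the ring carbon next to sulfur, and the hydrogen stands on the ring carbon between the two substituted carbons. The carbon-bromine bond and the nitrogen-sulfur bond stay in place as drawn. The difluoromethyl group takes no part in any bond change: it stays para to the bond that links the phenyl ring to C5. How high is the barrier to this ring closure?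

Energies are electronic, at B3LYP-D3(BJ)/def2-SVP; the barrier is counted from the complex of the two partners; each number in a solvent rests on single points at the gas-phase geometries and is set against the gas phase; 0.5 kcal/mol or less counts as about the same. For this step the calculation finds a barrier of 15.6 kcal/mol in the gas phase. Acetonitrile raises the barrier by 0.5 kcal/mol in the conductor-like model and leaves it unchanged to the tenth of a kcal/mol in SMD: both count as about the same as in the gas phase. Toluene raises the barrier by 0.2 kcal/mol in the conductor-like model and leaves it unchanged to the tenth of a kcal/mol in SMD: both count as about the same as in the gas phase. Between the two solvents in the conductor-like model the barrier differs by 0.3 kcal/mol, which counts as about the same. By charge is meant the IAO charge. The labelled atoms are C5, the aryl-bearing carbon, with N1 and S8 along the chain of the nitrile sulfide, and C7 and C3, the bromine-bearing and hydrogen-bearing carbons of the alkyne; C5-C3 and S8-C7 form at them, while C5-N1 and C3-C7 are triple as drawn in the reactants and ring bonds as drawn in the product. Signs aside, the labelled atoms bear about as much charge at the transition state as at the reactant end of the path. Take 100 steps computed alike whose labelled atoms bear about as much charge, signs aside, at the transition state: acetonitrile in the conductor-like model lowers the barrier in 46 of them, leaves it about the same in 36 and raises it in 18; this step is among the 36 with about the same barrier; in SMD acetonitrile leaves this step's barrier about the same.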